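Which bonds have to be made and which broken in `CC(C)(C)[CH:4]=[CH2:6].C[C:3](=[O:10])[O:2][OH:8]>>CC(C)(C)[C@@H:4]1[CH2:6][O:8]1.C[C:3]([OH:10])=[O:2]`? Three bonds form: C6-O8, C4-O8 and H8-O10. Two bonds break: O8-O2 and O8-H8.

The step drawn here, read from left to right, is an epoxidation of an alkene by a peracid (the Prilezhaev reaction).

What are the two molecules? In the alkene, C4 and C6 are joined by the double bond. C4 carries one hydrogen and a tert-butyl group, a quaternary carbon with three methyl groups. C6 is a terminal methylene end with two hydrogens. The molecule has no other functional group. The peracid is built on C3, which carries a methyl group, a double bond to O10 and a single bond to O2. O2 is joined to O8, and O8 carries H8.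

Where do the atoms of the peracid go? O8 is the outer oxygen of the peroxide link. It leaves O2 and becomes bonded to both alkene carbons. H8 leaves O8 and becomes bonded to O10, the carbonyl oxygen of the same molecule.

What becomes of the bonds that stay in place? C6-C4 drops to a single bond. O2-C3 rises to a double bond, and C3-O10 drops to a single bond.

What is new in the products? The alkene has become an epoxide, with a three-membered ring of C4, C6 and O8. C4 keeps its hydrogen and its tert-butyl group, and C6 keeps its two hydrogens. The other product is acetic acid, whose hydroxyl oxygen is O10 and whose carbonyl oxygen is O2.

Counted from the separated molecules: electronic energies, gas phase, geometries from B3LYP-D3(BJ)/def2-SVP throughout.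

This step's barrier reads 26.7 kcal/mol at M06-2X/def2-TZVP and 22.8 kcal/mol at ωB97M-V/def2-TZVP, a move by -3.9 kcal/mol.

Of its class 149 steps are computed alike: for them that move has a median of -3.9 kcal/mol, and eight of ten lie between -4.4 kcal/mol and -3.1 kcal/mol: this step lies inside that span.

The barrier at M06-2X/def2-TZVP with the class's median added came within 0.8 kcal/mol of the barrier at ωB97M-V/def2-TZVP in eight of ten or more of these steps: allow for as much on a next step of the class.

For this step the sum is 22.8 kcal/mol and the barrier at ωB97M-V/def2-TZVP 22.8 kcal/mol: 0.0 kcal/mol apart, within the allowance.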